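`C[N:5]1[C:3](=[O:7])[C:8](=O)[CH:6]=[C:1]1C(F)(F)F`

Two ring bonds have to break, N5-C3 and C3-C8, and no new bond has to be made. Carbon C3 departs with its oxygen O7 as carbon monoxide, `[C-:3]#[O+:7]`, and C3-O7 goes from the double bond of the ring carbonyl to the triple bond of that small molecule.

What becomes of the remaining atoms? The reactant `C[N:5]1[C:3](=[O:7])[C:8](=O)[CH:6]=[C:1]1C(F)(F)F` is a five-membered ring, and with two ring bonds gone it is an open chain. N5-C1 rises to a double bond, C8-C6 rises to a double bond, and C6-C1 drops to a single bond. The methyl group stays on N5 and the trifluoromethyl group stays on C1. The product `C/N=C(/C=C=O)C(F)(F)F` carries an imine and a ketene.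

All of this happens in one step, across one saddle point. How high does that saddle point stand? Energies are given in electronic energy at ωB97M-V/def2-TZVP//B3LYP-D3(BJ)/def2-SVP in the gas phase, unless something else is named, and a barrier is counted from the reactant at its lowest located minimum. For the opening of `CN1C(=O)C(=O)C=C1C(F)(F)F`, the calculation gives a 42.3 kcal/mol barrier in electronic energy above the reactant at its lowest located minimum at ωB97M-V/def2-TZVP//B3LYP-D3(BJ)/def2-SVP in the gas phase.

Is that the only figure this saddle point can carry? Hold the structures fixed, change the method, and the question becomes what each method returns. On the geometries optimised at B3LYP-D3(BJ)/def2-SVP, the saddle point's and those of the minima on both sides, the barrier in electronic energy above the reactant at its lowest located minimum in the gas phase comes to 43.2 kcal/mol at B3LYP-D3(BJ)/def2-SVP, 41.4 kcal/mol at M06-2X/6-311+G(d,p), 46.7 kcal/mol at PBE0-D3(BJ)/def2-TZVP and 42.3 kcal/mol at ωB97M-V/def2-TZVP.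

How far do two of those methods stand from the method that supplied the geometries? In electronic energy in the gas phase, the change from B3LYP-D3(BJ)/def2-SVP to M06-2X/6-311+G(d,p)//B3LYP-D3(BJ)/def2-SVP lowers the barrier, counted from the reactant at its lowest located minimum, by 1.8 kcal/mol. Turning to the remaining comparison, in electronic energy in the gas phase, the change from B3LYP-D3(BJ)/def2-SVP to PBE0-D3(BJ)/def2-TZVP//B3LYP-D3(BJ)/def2-SVP raises the barrier, counted from the reactant at its lowest located minimum, by 3.5 kcal/mol.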